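`C[BH-:1](C)[N+:7](C(F)F)=[C:6](C)C>>C[B:1](C)[N:7](C(F)F)[CH:6](C)C`

`C[BH-:1](C)[N+:7](c1ccco1)=[C:6](C)C>>C[B:1](C)[N:7](c1ccco1)[CH:6](C)C`

One class holds both reactions shown: taken from left to right as drawn, either one is a hydride shift from boron to carbon in the Lewis adduct of a borane and an imine.

The single change between the two structures is the group on N7: a difluoromethyl group in the difluoromethyl member, a 2-furyl group in the 2-furyl member. The difluoromethyl group attaches to N7 through a carbon that bears two fluorine atoms and one hydrogen; the 2-furyl group attaches through a carbon of the five-membered furan ring, next to its oxygen. In each member the left-hand side is one molecule: B1, with a formal negative charge, carries two methyl groups and H1 and is bonded to N7, which has a formal positive charge and a double bond to C6, and C6 carries two methyl groups. The right-hand side is again one molecule, with no formal charges: B1 is three-coordinate, and C6, with the former H1 and its two methyl groups, forms an isopropyl group on N7. The right-hand side has the bond H1-C6, absent on the left; B1-H1 is lost, and C6-N7 drops to a single bond. On both sides the changed group sits on N7, an atom of C6-N7, and N7 stands next to B1 and C6, the two atoms that hold H1 on one side or the other.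

Both reaction energies are defined alike: the difference between the reactant and the product, each at its lowest located minimum, with the left-hand side subtracted; what is compared throughout is the electronic reaction energy at B3LYP-D3(BJ)/def2-SVP; reactants and products keep their gas-phase structures, and the solvent model is applied to these in a single-point calculation; lower means further towards the negative; at 1.0 kcal/mol or less apart, two reaction energies are too close to call. The difluoromethyl member has a reaction energy of -36.3 kcal/mol in the gas phase, the 2-furyl member one of -35.5 kcal/mol, 0.8 kcal/mol from each other: no lower member is named. The reaction energies in a conductor-like polarizable continuum model of toluene are -34.2 kcal/mol (the difluoromethyl member) and -32.9 kcal/mol (the 2-furyl member); the two differ by 1.3 kcal/mol, with the difluoromethyl member the lower. The 2-furyl member's reaction energy less the difluoromethyl member's equals the energy of an exchange on paper, in which the 2-furyl member's reaction runs forwards and the difluoromethyl member's backwards. Putting the conductor-like model of toluene in place of the gas phase shifts the difluoromethyl member's reaction energy by +2.1 kcal/mol and the 2-furyl member's by +2.6 kcal/mol; that takes the difference from +0.8 kcal/mol to +1.3 kcal/mol: a change of 0.5 kcal/mol. In this class, where 115 pairs of 80 reactions are counted, the median sizes are 3.0 kcal/mol for the shift of a reaction energy and 0.4 kcal/mol for the change of a difference; in eight pairs out of ten the change stays at 0.6 kcal/mol or less; ranking is possible in the gas phase for 79 pairs: in the conductor-like model of toluene the ranking comes out the same in 72, opposite in none, too close to call in 7; this pair was itself counted. For a pair of the class that was not counted, the difference in the gas phase serves as the estimate in the conductor-like model of toluene, to within 0.6 kcal/mol eight times out of ten; in 72 of the 79 ranked pairs the lower member stays the same; one reaction energy alone shifts by 3.0 kcal/mol in the median, at least double the 0.4 kcal/mol of a difference; the counts compare one setting with the other and give no verdict on the continuum model. In this pair the difference changes by 0.5 kcal/mol, within the rule's 0.6 kcal/mol; and a ranking is possible in the conductor-like model of toluene (the difluoromethyl member lower) but not in the gas phase.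

How often such an estimate holds was counted on some computed cases of the class; for further cases it may hold less often.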